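`CO[C:10]1=[C:5](Cl)[C:7](=[O:8])[C:1](=[O:9])[N:6]1C`

Let us stand at the board and read the drawing before we do anything else. C1 carries O9 as a carbonyl group. It sits between N6, the ring nitrogen with its methyl group, and C7, a neighbouring carbonyl carbon that carries O8. C7 is joined to C5, which bears the chlorine. C5 is double-bonded to C10, which bears the methoxy group and is bonded back to N6. The ring of the reactant has five atoms.

Now we write out the whole step: `CO[C:10]1=[C:5](Cl)[C:7](=[O:8])[C:1](=[O:9])[N:6]1C>>CO/[C:10]([C:5](Cl)=[C:7]=[O:8])=[N:6]\C.[C-:1]#[O+:9]`. As drawn, from left to right, this step is a loss of carbon monoxide from a pyrrole-2,3-dione to an imidoylketene. Two bonds break, N6-C1 and C1-C7, and both belong to C1. C1 then leaves with O9 as carbon monoxide. In the chain that stays behind, N6-C10 rises to a double bond and C7-C5 rises to a double bond, while C5-C10 drops to a single bond.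

What should we make of this with no computer at hand? The forecaster reasoned that the strong triple bond of the departing carbon monoxide would drive the step. The forecaster argued that the new bonds would only partly repay the two broken ones. The forecaster thought that a ketene would be a high-energy group to make. So the forecaster expected an uphill step in electronic energy. The forecaster pictured C1 pivoting away with O9 in one motion. The forecaster expected the barrier to stand clearly above the reaction energy.

Before we quote any height, we fix the convention: unless the sentence names something else, read every energy as electronic energy at ωB97M-V/def2-TZVP on geometries from B3LYP-D3(BJ)/def2-SVP in the gas phase and every barrier as measured from the reactant at its lowest located minimum. How high is the climb? The calculation gives a 47.2 kcal/mol barrier at ωB97M-V/def2-TZVP//B3LYP-D3(BJ)/def2-SVP in the gas phase, in electronic energy, above the reactant at its lowest located minimum. The blind forecast of 41.0 kcal/mol for the barrier in electronic energy above the reactant at its lowest located minimum at ωB97M-V/def2-TZVP//B3LYP-D3(BJ)/def2-SVP in the gas phase came out 6.2 kcal/mol too low.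

A barrier also depends on where the count starts, so let us move our zero to the start of the path. Counted from there, the saddle point carries a 47.2 kcal/mol barrier at ωB97M-V/def2-TZVP//B3LYP-D3(BJ)/def2-SVP in the gas phase, in electronic energy, above the minimum at the reactant end of the path.

Next we keep the structures on the board and change only the method. Level after level on the same structures (the saddle point and the minima on both sides, from B3LYP-D3(BJ)/def2-SVP), the barrier in electronic energy above the reactant at its lowest located minimum in the gas phase reads 50.3 kcal/mol at B3LYP-D3(BJ)/def2-SVP, 45.2 kcal/mol at B3LYP-D3(BJ)/def2-TZVP, 54.1 kcal/mol at PBE0-D3(BJ)/def2-TZVP, 56.7 kcal/mol at ωB97X-D/def2-SVP and 47.2 kcal/mol at ωB97M-V/def2-TZVP. We can take each of these against the level that made the geometries. For the first comparison, from B3LYP-D3(BJ)/def2-SVP to B3LYP-D3(BJ)/def2-TZVP//B3LYP-D3(BJ)/def2-SVP the barrier, counted from the reactant at its lowest located minimum, falls by 5.1 kcal/mol; both barriers are in electronic energy in the gas phase. The next comparison starts from the same place: from B3LYP-D3(BJ)/def2-SVP to PBE0-D3(BJ)/def2-TZVP//B3LYP-D3(BJ)/def2-SVP the barrier, counted from the reactant at its lowest located minimum, rises by 3.8 kcal/mol; both barriers are in electronic energy in the gas phase. And for our third, from B3LYP-D3(BJ)/def2-SVP to ωB97X-D/def2-SVP//B3LYP-D3(BJ)/def2-SVP the barrier, counted from the reactant at its lowest located minimum, rises by 6.4 kcal/mol; both barriers are in electronic energy in the gas phase.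

Where does the step lead? The geometry level gives a reaction energy of 42.7 kcal/mol at B3LYP-D3(BJ)/def2-SVP in the gas phase, in electronic energy, between the minima at the two ends of the path. The path shows a reaction energy of 34.2 kcal/mol at ωB97M-V/def2-TZVP//B3LYP-D3(BJ)/def2-SVP in the gas phase, in electronic energy, between the minima at the two ends of the path. The molecules show a reaction energy of 36.3 kcal/mol at ωB97M-V/def2-TZVP//B3LYP-D3(BJ)/def2-SVP in the gas phase, in electronic energy, between the separate, relaxed molecules of the two sides. The blind forecast of 12.0 kcal/mol for the reaction energy in electronic energy between the separate, relaxed molecules of the two sides at ωB97M-V/def2-TZVP//B3LYP-D3(BJ)/def2-SVP in the gas phase came out 24.3 kcal/mol too low.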